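Start where nothing has yet changed. Two separate molecules lie side by side: `[CH:1]#[N+:4][O-:6]`, a chain of three heavy atoms C1, N4 and O6 with a formal positive charge on nitrogen and a formal negative charge on oxygen, and `C[C:2](C)=[CH:7]Cl`, an alkene whose C2 bears two methyl groups and whose C7 bears a chlorine and a hydrogen. The product is `C[C:2]1(C)[CH:1]=[N:4][O:6][C@@H:7]1Cl`, a ring of five atoms.

What has to happen to get from one drawing to the other? Two bonds form: C1-C2 is a new bond between carbon atoms, and O6-C7 is a new bond from oxygen to the carbon that bears chlorine. The triple bond C1-N4 drops to a double bond. The double bond C2-C7 drops to a single bond. At the transition state the reacting atoms form a ring of five atoms.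

A drawing tells nothing about timing or cost, and a sceptic wants both. Where on the way does the energy reach its top? How long are the two new bonds there? Do they change as a pair or in sequence? How high is the barrier?

Before any number can be read, its terms must be fixed. On the energies, the level is B3LYP-D3(BJ)/def2-SVP in the gas phase and the energies are given in electronic energy, unless something else is named; a barrier is counted from the complex of the two partners. On the bonding measures, by bond order is meant the Wiberg bond order in the IAO basis, by charge the IAO charge.

Now walk along the path to its top and look at the two gaps that must close, the one between the carbon atoms and the one between oxygen and carbon. In the calculation, at 27% of the stretch of the path in which the bonds change the electronic energy at B3LYP-D3(BJ)/def2-SVP in the gas phase is 19.6 kcal/mol above the complex of the two partners, with C1-C2 at 2.14 Å (bond order 0.33), O6-C7 at 2.42 Å (0.21).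

How much does that top cost? The geometry's own method yields a barrier in electronic energy above the complex of the two partners at B3LYP-D3(BJ)/def2-SVP in the gas phase that comes to 19.6 kcal/mol. Does a second method on the same geometry tell the same height? That check returns a barrier in electronic energy above the complex of the two partners at ωB97M-V/def2-TZVP//B3LYP-D3(BJ)/def2-SVP in the gas phase that comes to 22.9 kcal/mol.

One point says where the atoms stand at one moment; the question of sequence concerns the whole way. As for that sequence, along the path C1-C2 changes before O6-C7.

What remains to be known is the product end. There the things to inspect are again the two new bonds, now as members of the closed ring, and the energy counted from the same starting complex. Computed for that end, at 96% of the stretch of the path in which the bonds change the electronic energy at B3LYP-D3(BJ)/def2-SVP in the gas phase is 28.1 kcal/mol below the complex of the two partners, with C1-C2 at 1.52 Å (bond order 0.96), O6-C7 at 1.59 Å (0.87).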